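Let us begin with what sits where. On the board we have the azide `COC(=O)[N:7]=[N+:5]=[N-:8]`: the ester group sits on N7, N5 is the middle nitrogen, and N8 stands at the end of the chain with no substituent. Beside it we draw the alkene `C[C:2](C1CCC1)=[CH2:4]`: C2 bears a methyl group and a cyclobutyl ring, and C4 is a bare methylene end. The azide has two different ends, and the alkene has two different carbons. That gives us a fork, and two ways of joining the pair.

Let us draw both. In the one, the substituted carbon goes to the terminal nitrogen: `COC(=O)[N:7]=[N+:5]=[N-:8].C[C:2](C1CCC1)=[CH2:4]>>COC(=O)[N:7]1[N:5]=[N:8][C@:2](C)(C2CCC2)[CH2:4]1`. Here N7-C4 forms and N8-C2 forms. In the other, the substituted carbon goes to the substituted nitrogen: `COC(=O)[N:7]=[N+:5]=[N-:8].C[C:2](C1CCC1)=[CH2:4]>>COC(=O)[N:7]1[N:5]=[N:8][CH2:4][C@@:2]1(C)C1CCC1`. Here N7-C2 forms and N8-C4 forms. Each way makes two new bonds and closes a ring of five atoms, and in each C2-C4 drops to a single bond and N7-N5 drops to a single bond.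

Now we compare the two rings as drawn. In `COC(=O)[N:7]1[CH2:4][C@@:2](C)(C2CCC2)[N:8]=[N:5]1` the nitrogen with the ester group is bonded to the methylene carbon, and the carbon with the methyl group and the cyclobutyl ring is bonded to the bare nitrogen. In `COC(=O)[N:7]1[N:5]=[N:8][CH2:4][C@@:2]1(C)C1CCC1` the ester-bearing nitrogen N7 is bonded directly to C2, a carbon that now has four carbon or nitrogen neighbours. We have two neighbouring centres with substituents on the one ring and none of that on the other.

What can we say from the drawing alone? Here the forecaster reasoned from the structures. The forecaster reasoned that the ester group would pull electron density out of the azide and lower its empty orbital. It reasoned that the filled alkene orbital would then donate into that empty orbital. The forecaster pictured the largest lobe of the empty orbital on N8. It pictured the largest lobe of the filled orbital on C4, with the two alkyl groups on C2 pushing density toward the methylene. Pairing the two large lobes should bond C4 to N8, and that pairing would force C2 onto N7. The rival path would ease the contact between the ester group and the quaternary carbon, but it would mismatch the lobes. The forecaster judged that the compact cyclobutyl group would keep the cost of that contact small, and that the two barriers should not lie far apart. It reasoned that developing positive character at C2 would also favor the substituted carbon at substituted nitrogen path. The forecaster argued that the electronic preference would outweigh the cost of the contact. The forecaster expected that the substituted carbon at substituted nitrogen path would have the lower barrier, and it guessed a figure for the gap.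

Here the level is ωB97M-V/def2-TZVP//B3LYP-D3(BJ)/def2-SVP in the gas phase, energies are told in electronic energy and a barrier is measured from the separated molecules, save where something else is named. The blind forecast that the substituted carbon at substituted nitrogen path would have the lower barrier holds: the barrier in electronic energy above the separated molecules at ωB97M-V/def2-TZVP//B3LYP-D3(BJ)/def2-SVP in the gas phase on the substituted carbon at substituted nitrogen path, 18.9 kcal/mol, is lower than that on the substituted carbon at terminal nitrogen path, 21.8 kcal/mol. As to the gap, the blind forecast of 2.0 kcal/mol for the gap by which the substituted carbon at substituted nitrogen path would lie below the other, both barriers taken in electronic energy above the separated molecules at ωB97M-V/def2-TZVP//B3LYP-D3(BJ)/def2-SVP in the gas phase, came out 0.9 kcal/mol too small, which counts as a hit.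

Now we go to the saddle points, one path at a time. At each of them the reacting atoms form a ring of five atoms. By bond order is meant the Wiberg bond order in the IAO basis, at B3LYP-D3(BJ)/def2-SVP.

We draw the one saddle point and then the other. The optimised structure has N7-C4 at 2.18 Å and N8-C2 at 2.17 Å at the transition state of the substituted carbon at terminal nitrogen path. N7-C4 has made 31% of its change in bond order, and N8-C2 has made 34% of its change in bond order.

Its partner shows N7-C2 at 2.26 Å and N8-C4 at 2.14 Å at the transition state of the substituted carbon at substituted nitrogen path. N7-C2 has made 25% of its change in bond order, and N8-C4 has made 37% of its change in bond order.

Let us now set the two paths side by side. Of the two, the substituted carbon at substituted nitrogen path is favoured over the substituted carbon at terminal nitrogen path, of the paths computed. On the gap itself, the barrier in electronic energy above the separated molecules at ωB97M-V/def2-TZVP//B3LYP-D3(BJ)/def2-SVP in the gas phase of the substituted carbon at terminal nitrogen path lies 2.9 kcal/mol above that of the substituted carbon at substituted nitrogen path.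

What sets the two transition states apart? We go back to the forming bonds and read each pair on its own. N7-C4 at the transition state of the substituted carbon at terminal nitrogen path, 2.18 Å, and N8-C2, 2.17 Å, are about the same. N7-C2 at the transition state of the substituted carbon at substituted nitrogen path, 2.26 Å, is longer than N8-C4, 2.14 Å. As for position along the path, the transition state is early in both paths.

The two rings themselves come next. The reaction energy in electronic energy between the separate, relaxed molecules of the two sides at ωB97M-V/def2-TZVP//B3LYP-D3(BJ)/def2-SVP in the gas phase on the substituted carbon at substituted nitrogen path, -32.7 kcal/mol, and that on the substituted carbon at terminal nitrogen path, -33.6 kcal/mol, are about the same.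

We finish with a second comparison of barriers: the barrier in electronic energy above the separated molecules at B3LYP-D3(BJ)/def2-SVP in the gas phase on the substituted carbon at substituted nitrogen path, 11.1 kcal/mol, is lower than that on the substituted carbon at terminal nitrogen path, 14.1 kcal/mol.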